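The forecaster had the drawn structures in front of it, along with the bonds that change, the level and the medium, and it saw no number of the calculation. The step drawn here, read from left to right, is a [2+2] cycloaddition of two ketenes to a cyclobutane-1,3-dione. Partner A is `CO[CH:2]=[C:1]=O`, which bears C1 and C2, and partner B is `C[C:3](F)=[C:5]=O`, which bears C3 and C5. C2 carries a methoxy group and a hydrogen, and C1 is the carbonyl carbon of the same cumulated unit. C3 carries a fluorine and a methyl group, and C5 is the carbonyl carbon beside it. The new bonds are C2-C5 and C1-C3, and they close a four-membered ring in which the carbonyl carbons C1 and C5 stand across from each other.

Which ends would meet, and in what order? The forecaster reasoned that the methoxy group would push electron density into the cumulated system of partner A and make C2 the nucleophilic end, but it mistook the cause: C2 is the nucleophilic end because of the ketene's own polarisation. It reasoned that the strong inductive pull of the fluorine would make C5 a good electrophile. The forecaster expected C2 to reach toward C5 first, and it expected C1-C3 to trail. The forecaster judged that the two substituents on C3 would delay that second closure further. The forecaster pictured C2-C5 as the short contact at the transition state and C1-C3 as the long one.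

How high should the barrier be? The forecaster reasoned that the match between methoxy and fluorine would bring the barrier below that of an unsubstituted ketene pairing. It reasoned that the substituents on C3 and the need to twist the two cumulenes would push the other way. The forecaster concluded with a single value in electronic energy.

Where on the path should the saddle point lie? The forecaster reasoned that turning two cumulated systems into two ordinary carbonyl groups would release a large amount of energy. It concluded that the transition state would sit at a central point of the path.

Now the geometry, which is the first thing to settle. The calculation locates a saddle point with a single imaginary frequency of 136i cm-1. The optimised structure has C2-C5 measuring 1.84 Å at the transition state. The forecast of 1.85 Å for C2-C5 was 0.01 Å too long, which counts as a hit. Then comes C1-C3 measuring 2.87 Å. The forecast of 2.60 Å for C1-C3 was 0.27 Å too short. For scale, the path ends with C2-C5 measuring 1.55 Å at the product end of the path and C1-C3 measuring 1.56 Å.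

What does the step cost, and what does it pay? Energies are given in electronic energy at ωB97M-V/def2-TZVP//B3LYP-D3(BJ)/def2-SVP in the gas phase, unless something else is named, and a barrier is counted from the separated molecules. The step as a whole comes with a reaction energy in electronic energy between the separate, relaxed molecules of the two sides at ωB97M-V/def2-TZVP//B3LYP-D3(BJ)/def2-SVP in the gas phase that comes to -43.8 kcal/mol. For the climb to the saddle point, the calculation gives a 3.0 kcal/mol barrier in electronic energy above the separated molecules at ωB97M-V/def2-TZVP//B3LYP-D3(BJ)/def2-SVP in the gas phase. The blind forecast of 20.0 kcal/mol for the barrier in electronic energy above the separated molecules at ωB97M-V/def2-TZVP//B3LYP-D3(BJ)/def2-SVP in the gas phase was 17.0 kcal/mol too high.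

Which way does charge travel between the two molecules? The frontier orbitals open that question. Partner A offers the HOMO of partner A at -5.7 eV at B3LYP-D3(BJ)/def2-SVP, and partner B offers the LUMO of partner B at -1.9 eV at B3LYP-D3(BJ)/def2-SVP. In the opposite pairing stand the HOMO of partner B at -6.2 eV at B3LYP-D3(BJ)/def2-SVP and the LUMO of partner A at -1.7 eV at B3LYP-D3(BJ)/def2-SVP. The gap from the HOMO of partner A to the LUMO of partner B at B3LYP-D3(BJ)/def2-SVP, 3.8 eV, is smaller than the gap from the HOMO of partner B to the LUMO of partner A at B3LYP-D3(BJ)/def2-SVP, 4.5 eV. For what comes now, the bond orders are of Wiberg's kind, in the IAO basis and the charges are IAO charges, at B3LYP-D3(BJ)/def2-SVP. Partner A has given up 0.40 e of charge at the transition state, and partner B has taken up 0.40 e of charge at the transition state. On the atom of partner A that bonds to C5, the path starts with -0.14 e on C2 at the reactant end of the path and reaches -0.03 e on C2 at the transition state. On the carbonyl carbon of partner B, the path starts with 0.35 e on C5 at the reactant end of the path and reaches 0.24 e on C5 at the transition state.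

How far have the bonds come when the saddle point is reached? The two new bonds stand at a C2-C5 bond order of 0.51 and a C1-C3 bond order of 0.04. Inside the two partners, the computed structure has a C2-C1 bond order of 1.25 and a C3-C5 bond order of 1.56. C2-C5 has made 54% of its change in bond order, and C1-C3 has made 4% of its change in bond order. On average the two forming bonds stand at 29% of their change in bond order. The motion across the saddle point tells the same bonds apart: C2-C5 makes up 90% of the stretching of the two forming bonds in the imaginary mode. The blind forecast that the transition state would be central does not hold: the saddle point is early.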